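`C[C:3]#[N+:5][N-:8][C:9](C1OCCO1)=[O:4]`

As drawn, a methyl group sits on C3, and a dioxolane ring sits on C9, attached through the ring carbon that stands between its two oxygens. The whole step as drawn is `C[C:3]#[N+:5][N-:8][C:9](C1OCCO1)=[O:4]>>C[c:3]1[n:5][n:8][c:9](C2OCCO2)[o:4]1`. As drawn, from left to right, this step is a ring closure of an N-acyl nitrile imine to a 1,3,4-oxadiazole.

Start with the reactant, `C[C:3]#[N+:5][N-:8][C:9](=[O:4])C1OCCO1`, and read along its chain. The methyl carbon is joined to C3, and C3 is triple-bonded to N5, which bears the formal plus charge. N5 is singly bonded to N8, which bears the formal minus charge. N8 is singly bonded to C9, the carbonyl carbon, and O4 is the carbonyl oxygen on C9. C3 and O4 are the two open ends of the chain, and no bond joins them yet. The dioxolane ring has five members: two oxygens, the carbon between them, and two methylene carbons. Keep its two oxygens apart from O4: they carry no labels, and none of their bonds is among those that change.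

Now the changes, with the product drawn with localised double bonds. C3-O4 forms, the one new bond of the step, and nothing breaks. C9-O4 drops to a single bond. N8-C9 rises to a double bond. C3-N5 starts as a triple bond and ends as a double bond.

The product, `C[c:3]1[n:5][n:8][c:9](C2OCCO2)[o:4]1`, is an isomer of the reactant, and what is new in it is the ring closed through O4. O4 now bears two carbons, C3 keeps its methyl group, C9 keeps its dioxolane ring, and both formal charges are gone. The molecule now holds two five-membered rings, joined by one single bond.

The geometries come from B3LYP-D3(BJ)/def2-SVP; the barriers, electronic energies in the gas phase, count from the reactant at its lowest located minimum. 7.3 kcal/mol at B3LYP-D3(BJ)/def2-SVP, 6.8 kcal/mol at B3LYP-D3(BJ)/def2-TZVP: this step's barrier moves by -0.5 kcal/mol between the two. Of its class 97 steps are computed alike: for them that move has a median of -0.2 kcal/mol, and eight of ten lie between -0.9 kcal/mol and -0.1 kcal/mol: this step lies inside that span. A small median move, -0.2 kcal/mol: what counts on a next step of this class computed alike is the allowance, 0.7 kcal/mol around the barrier at B3LYP-D3(BJ)/def2-SVP with the median added: it held in eight of ten or more of these steps. This step's own sum, 7.1 kcal/mol, misses its barrier at B3LYP-D3(BJ)/def2-TZVP by 0.3 kcal/mol: within the allowance; without the median added the miss is 0.5 kcal/mol; this step is itself among the 97 steps counted.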